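I start with the frontier orbitals of the two molecules. Partner A is `[O-:2][N+:5]1=[CH:4]CCC1`, which bears O2, C4 and N5, and partner B is `[CH2:6]=[N:9]C(F)(F)F`, which bears C6 and N9. For partner A, I read the HOMO of partner A at -5.8 eV at B3LYP-D3(BJ)/def2-SVP and the LUMO of partner A at -0.4 eV at B3LYP-D3(BJ)/def2-SVP. For partner B, I read the HOMO of partner B at -8.4 eV at B3LYP-D3(BJ)/def2-SVP and the LUMO of partner B at -1.7 eV at B3LYP-D3(BJ)/def2-SVP. Which pairing of filled and empty orbital has the narrower gap? The gap from the HOMO of partner A to the LUMO of partner B at B3LYP-D3(BJ)/def2-SVP, 4.1 eV, is smaller than the gap from the HOMO of partner B to the LUMO of partner A at B3LYP-D3(BJ)/def2-SVP, 7.9 eV.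

Now I write out the step as drawn: `C1C[N+:5]([O-:2])=[CH:4]C1.FC(F)(F)[N:9]=[CH2:6]>>FC(F)(F)[N:9]1[C@H:4]2CCC[N:5]2[O:2][CH2:6]1`. As drawn, from left to right, this step is a 1,3-dipolar cycloaddition of a nitrone to an imine.

I read the drawing. Partner A is a ring of five atoms: N5, C4 and three methylene carbons. N5 carries the positive charge and O2 the negative one. N5 is double-bonded to C4. In partner B, C6 is a methylene end, double-bonded to N9, and the trifluoromethyl group stands on N9. Two bonds must form: C4-N9 and O2-C6. C4-N5 drops to a single bond. N9-C6 drops to a single bond. In the product, C6 is joined to both O2 and N9.

On to the transition state. The reacting atoms form a ring of five atoms, and the shape is exo. What are the two new contacts there? The optimised structure has lengths of 2.24 Å for C4-N9 and 1.75 Å for O2-C6 at the transition state. I set beside them the finished bonds: a C4-N9 distance of 1.48 Å at the product end of the path and an O2-C6 distance of 1.42 Å.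

Distances alone leave me short, so I turn to bond orders. The bond orders are of Wiberg's kind, in the IAO basis and the charges are IAO charges, at B3LYP-D3(BJ)/def2-SVP. How far has each new bond come? The bond order of C4-N9 at the transition state, 0.28, is smaller than that of O2-C6, 0.58. C4-N9 has made 29% of its change in bond order at the transition state, and O2-C6 has made 58% of its change in bond order. O2-C6 is further along than C4-N9 at the transition state. The calculation assigns a synchronicity of 0.66 at the transition state. What about the old bonds? I find a C4-N5 bond order of 1.44 at the transition state and an N9-C6 bond order of 1.35. Where does this point lie on the path? The transition state is central, and the path runs in one stage.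

Which partner gives electrons? Partner A has given up 0.25 e of charge at the transition state, and partner B has taken up 0.25 e of charge at the transition state.

Next, the cost of bending each partner into shape. The level is ωB97M-V/def2-TZVP//B3LYP-D3(BJ)/def2-SVP in the gas phase and the energies are given in free energy (low modes after Grimme, 1 M), unless something else is named; a barrier is counted from the complex of the two partners. The electronic distortion energy of partner B at B3LYP-D3(BJ)/def2-SVP in the gas phase, 17.7 kcal/mol, is larger than that of partner A, 15.1 kcal/mol. Between the bent partners I find an electronic interaction energy of -35.4 kcal/mol between the two distorted partners at the transition state at B3LYP-D3(BJ)/def2-SVP in the gas phase.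

How high is the climb? The step has a barrier of 10.9 kcal/mol in free energy (low modes after Grimme, 1 M) above the complex of the two partners at ωB97M-V/def2-TZVP//B3LYP-D3(BJ)/def2-SVP in the gas phase. Where does it end? It ends with a -16.6 kcal/mol reaction energy in free energy (low modes after Grimme, 1 M) between the minima at the two ends of the path at ωB97M-V/def2-TZVP//B3LYP-D3(BJ)/def2-SVP in the gas phase.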